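In `CC(C)C[N+:7]([B-:2](Cl)(Cl)[CH2:8][CH:4]=[CH2:5])=[CH2:1]>>CC(C)C[N:7]([B:2](Cl)Cl)[CH2:1][CH2:5][CH:4]=[CH2:8]`, the bond to make is C5-C1 and the bond to break is C8-B2. The step drawn here, read from left to right, is a transfer of the allyl group from boron to the imine carbon within the adduct of an allylborane with an imine, over a ring of six, giving an aminoborane. In the reactant, N7 carries the formal positive charge and B2 the formal negative charge, and these two atoms are bonded to each other. N7 also bears an isobutyl group and is joined by a double bond to C1, a methylene carbon. B2 also bears two chlorine atoms and the allyl group, attached through C8; C8 is bonded to C4, and C4 carries a double bond to the methylene carbon C5. The carbon that bonds to C1 is C5, the allyl terminus that does not bear boron. In the same step, C5-C4 drops to a single bond, C4-C8 rises to a double bond, and N7-C1 drops to a single bond. At the saddle point the reacting atoms form a ring of six atoms, a chair. The product carries no formal charges: B2 now bears two chlorines and N7, and C1 has become the start of a four-carbon chain on nitrogen that ends in a terminal alkene. Geometries from B3LYP-D3(BJ)/def2-SVP; on them electronic energies in the gas phase, barriers from the reactant at its lowest located minimum. At M06-2X/def2-TZVP this step's barrier is 8.0 kcal/mol, at ωB97M-V/def2-TZVP 8.5 kcal/mol: a move by +0.5 kcal/mol. In its class the 192 steps computed alike have a median move of +0.9 kcal/mol; eight of ten of those steps lie between +0.5 kcal/mol and +1.2 kcal/mol: this step lies at the lower edge of that span. The ωB97M-V/def2-TZVP barrier of a next step computed alike is estimated from its M06-2X/def2-TZVP barrier by adding the class's median, and 0.4 kcal/mol is the allowance: eight of ten or more of the steps counted came within the allowance. Taken as it is, this step's barrier at M06-2X/def2-TZVP misses the one at ωB97M-V/def2-TZVP by 0.5 kcal/mol; adding the median gives 8.9 kcal/mol and leaves 0.4 kcal/mol: within the allowance. This step belongs to the 192 steps counted.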